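The case opens with this drawing: `[Au+:5]<-1(<-[C:2](#[C:1]1c1c(ccc(c1)-c1c(=O)c2c(oc1)ccc(F)c2)[NH2:3])C)<-[P:4](C(C)(C)C)(C)C(C)(C)C>>[Au:5](<-[P:4](C(C)(C)C)(C(C)(C)C)C)[C:1]1c2c([NH2+:3][C:2]=1C)ccc(c2)-c1coc2ccc(cc2c1=O)F`. Geometries and energies were taken from OrbMol v2, which is a neural network potential. The walk begins at the far end of the cation, at the fluorine on the benzo ring of a chromone. That ring is fused to the oxygen-containing ring, which holds the ketone and, on the carbon beside the ketone, the bond out to a benzene ring. This benzene ring carries N3 as a primary amino group, para to the chromone link, and on the neighbouring ring carbon it carries the alkyne C1-C2. C1 is the alkyne carbon bonded to the benzene ring, and C2 bears a methyl group. Beyond the alkyne stands Au5, held by both C1 and C2, and P4 is the other atom bound to the metal. An arrow shows a ligand atom that lends electrons to the metal, and arrows from neighbouring carbons stand together for one side-on hold. The ligands of Au5 at the start include di-tert-butylmethylphosphine. The whole bears one positive charge, and no counterion was included. What happens here is the closure of a five-membered ring by a neighbouring heteroatom on a gold-bound alkyne. In the drawing C2-N3 forms while Au5-C2 breaks. In the end structure the new ring shares an edge with the benzene ring, N3 keeps its hydrogens, and Au5 with P4 remains on C1.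

The drawing leaves several matters open. How much of the new bond exists at the saddle point, and how far has the metal let go of C2? Does Au5 settle on C1 alone, and what becomes of the alkyne? Does the P4-Au5-C1 angle open further once the ring is complete? At the transition state C2-N3 is 2.30 Å, after the step 1.52 Å. Au5-C2 is 2.31 Å before the step, 2.88 Å in the transition structure and 3.10 Å after the step. Before the step Au5-C1 is 2.30 Å, at the saddle point 2.11 Å, after the step 2.07 Å. Before the step C1-C2 is 1.22 Å, at the transition state 1.26 Å, after the step 1.33 Å. The angle Au5-C1-C2 moves from 75° through 115° in the transition structure to 130°. The angle P4-Au5-C1 goes from 166° in the transition structure to 174° after the step.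

OrbMol v2 was fitted to ωB97M-V/def2-TZVPD, and a small network taught at that level on similar steps corrected the electronic energies. What does the step cost, and where does its end lie in energy? The zero is the starting minimum, with gas-phase electronic energy. The step passes over an activation barrier of 17.8 kcal/mol. One starting conformer lies behind the barrier. The end lies 1.7 kcal/mol below the start. Zero-point energy is left out of the electronic energies.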